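Start with the groups that sit on and next to the reacting atoms, and keep the drawing in front of you: `C=C/[CH:2]=[N+:6](\C)[CH2-:8].C[C:5]#[C:1]C(F)(F)F>>C=C[C@@H:2]1[N:6](C)[CH2:8][C:1](C(F)(F)F)=[C:5]1C`. The step drawn here, read from left to right, is a 1,3-dipolar cycloaddition of an azomethine ylide to an alkyne. What do you see on the ylide? C2 carries a vinyl group and one hydrogen, and it is double-bonded to N6. N6 carries a methyl group and the formal positive charge, and its remaining neighbour, C8, is a methylene end with the formal negative charge. And the partner? It is an alkyne, with C5 and C1 joined by the triple bond; C5 carries a methyl group and C1 a trifluoromethyl group. What stands on the product side? One molecule, with a ring of five atoms: C2, N6, C8, C1 and C5, and no formal charge on any atom. Which bonds are new? You count two: C2-C5 forms, joining the vinyl-bearing carbon to the methyl-bearing alkyne carbon, and C8-C1 forms, joining the methylene end to the carbon with the trifluoromethyl group. Which bonds are gone? No pair of labelled atoms comes apart. C2-N6 drops to a single bond, and C5-C1, triple in the alkyne, is a double bond in the ring. C2 is drawn as a stereocentre in the product. The two levels differ in how the energy is computed, not in the structures: the geometries are those of B3LYP-D3(BJ)/def2-SVP; electronic energies in the gas phase are used throughout; by reaction energy is meant the difference between the separate, relaxed molecules of the two sides. This step's reaction energy is -81.6 kcal/mol at B3LYP-D3(BJ)/def2-SVP and -73.8 kcal/mol at B3LYP-D3(BJ)/def2-TZVP; the shift is +7.8 kcal/mol. Within the class, over 482 counted steps, the median shift is +7.2 kcal/mol and eight of ten fall between +5.8 kcal/mol and +8.2 kcal/mol; this step is among those counted and lies inside that span. For a further step in this class, add 7.2 kcal/mol to its reaction energy at B3LYP-D3(BJ)/def2-SVP to estimate the one at B3LYP-D3(BJ)/def2-TZVP, allowing 1.4 kcal/mol, as far as that span reaches from the median; it is the shift's spread that the margin measures: how near either level comes to the true value is another matter. Worked on this step, -81.6 kcal/mol plus 7.2 kcal/mol makes -74.4 kcal/mol; at B3LYP-D3(BJ)/def2-TZVP the calculation gives -73.8 kcal/mol, a gap of 0.6 kcal/mol, inside the margin. This step's reaction energy is better taken from ωB97M-V/def2-TZVP, which on the same geometries gives -87.7 kcal/mol.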